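The forecaster pictured this step at first sight as an acetyl group moving from nitrogen to carbon within one molecule. The reactant is `C[C:5](=O)[NH:6]/[C:2](O)=[CH:1]\O` and the product is `[H]/[N:6]=[C:2](\O)[CH:1](O)[C:5](C)=O`. As drawn, the acetyl carbon C5 is bonded to N6, N6 to C2, and C2 is joined by a double bond to C1, which carries a hydroxyl group, as does C2. On the way to the product C5-C1 forms and N6-C5 breaks. C2-C1 drops to a single bond, and N6-C2 rises to a double bond. The reacting atoms C1, C2, N6 and C5 make up a ring of four atoms at the transition state.

The forecaster reasoned that C1 would be the nucleophilic end of the chain running from N6 through C2, fed by the nitrogen lone pair and by the hydroxyl groups. It reasoned that C5 would be the electrophilic partner, and it pictured the step as an attack of C1 on C5. The forecaster thought that a four-membered arrangement would be costly. It reasoned that further cost would come from the loss of amide conjugation as the acetyl group leaves nitrogen, and that the loss of conjugation at C1 would add to it. Against this the forecaster argued that the nucleophilic carbon and the readiness of an acyl carbon to accept a nucleophile should offset some of the price. The barrier was therefore expected to be high but not prohibitive. The forecaster judged the two sides of the reaction to be close in energy, and it concluded that the transition state should lie midway. For the geometry the forecaster assumed an acyl transfer of somewhat associative kind. The new carbon-carbon bond was expected to be still long at the saddle point, while the carbon-nitrogen bond should have stretched only moderately from its amide length.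

The discussion of the computed path begins with geometry. The optimised saddle point has a single imaginary frequency of 474i cm-1, and it shows a C5-C1 distance of 2.00 Å at the transition state, set against a C5-C1 distance of 1.54 Å at the product end of the path. On this contact, the blind forecast of 2.02 Å for C5-C1 at the transition state was 0.02 Å too long, which counts as a hit. The bond to nitrogen starts with an N6-C5 distance of 1.40 Å at the reactant end of the path, and the saddle point carries an N6-C5 distance of 1.54 Å at the transition state. The forecast of 1.76 Å for N6-C5 was 0.22 Å too long.

The motion along the imaginary mode can be divided between these two bonds: of the stretching of the two forming and breaking bonds in the imaginary mode, C5-C1 makes up 91%.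

For the energies a convention is needed: barriers are counted from the minimum at the reactant end of the path; unless something else is named they are given in electronic energy, in the gas phase, at ωB97M-V/def2-TZVP//B3LYP-D3(BJ)/def2-SVP. The calculation finds a barrier in electronic energy above the minimum at the reactant end of the path at ωB97M-V/def2-TZVP//B3LYP-D3(BJ)/def2-SVP in the gas phase that comes to 43.4 kcal/mol. Regarding this height, the blind forecast of 39.0 kcal/mol for the barrier in electronic energy above the minimum at the reactant end of the path at ωB97M-V/def2-TZVP//B3LYP-D3(BJ)/def2-SVP in the gas phase was 4.4 kcal/mol too low. Between the two ends of the path the computation yields a -8.9 kcal/mol reaction energy in electronic energy between the minima at the two ends of the path at ωB97M-V/def2-TZVP//B3LYP-D3(BJ)/def2-SVP in the gas phase. At this level the step is more downhill than the forecaster expected when it judged the two sides close in energy.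

What remains is where the saddle point lies along the path, and this is read from bond orders; charges are IAO charges and bond orders are Wiberg bond orders in the IAO basis, at B3LYP-D3(BJ)/def2-SVP. The forming bond has a C5-C1 bond order of 0.47 at the transition state, and the breaking bond has an N6-C5 bond order of 0.80. The two bonds that only change their order show an N6-C2 bond order of 1.45 and a C2-C1 bond order of 1.13. Expressed as progress, C5-C1 has made 49% of its change in bond order, and N6-C5 has made 29% of its change in bond order. Over both, the two forming and breaking bonds have made 39% of their change in bond order on average. As to the position of the saddle point, the blind forecast that the transition state would be central does not hold: the saddle point is early.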